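`Cl[C:8]#[N+:7][O-:1].CS(=O)(=O)[C:9]#[N:6]`

Start with the ring of the reacting atoms at the saddle point, a ring of five atoms: O1, N7, C8, N6 and C9. Here is the reaction that brings them together, with labels on exactly those atoms: `Cl[C:8]#[N+:7][O-:1].CS(=O)(=O)[C:9]#[N:6]>>CS(=O)(=O)[c:9]1[o:1][n:7][c:8](Cl)[n:6]1`.

What are the two molecules? On the left of the arrow you have `[O-:1][N+:7]#[C:8]Cl`, a nitrile oxide with chlorine on its carbon, and `CS(=O)(=O)[C:9]#[N:6]`, methanesulfonyl cyanide. The nitrile oxide supplies a chain of three atoms: C8 is triply bonded to N7, and N7 is singly bonded to O1. N7 carries the formal plus charge, O1 the formal minus charge. The cyanide supplies two atoms, C9 and N6, joined by a triple bond. As drawn, from left to right, this step is a 1,3-dipolar cycloaddition of a nitrile oxide to a nitrile.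

What does this step bear at the reacting atoms? C8 carries a chlorine atom. C9 carries a methylsulfonyl group, bound through its sulfur, and that sulfur holds two oxygen atoms and a methyl group. O1, N7 and N6 carry no substituent.

Which bonds must form? There are two. C8-N6 forms, joining the carbon end of the nitrile oxide to the nitrogen of the cyanide. O1-C9 forms, joining the oxygen end of the nitrile oxide to the carbon of the cyanide. Which bonds break? As drawn, none does. C8-N7 and N6-C9 are triple bonds on the left and ring bonds on the right. N7-O1 links the same two atoms on both sides of the arrow.

Now walk round the product, `CS(=O)(=O)[c:9]1[n:6][c:8](Cl)[n:7][o:1]1`: from O1 to N7, from N7 to C8, from C8 to N6, from N6 to C9, and from C9 back to O1. The chlorine is still on C8, and the methylsulfonyl group is still on C9. The formal charges on N7 and O1 are gone from the drawing, and the product is drawn neutral. Does any atom leave? None does: every atom on the left of the arrow stands in the product on the right.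

At B3LYP-D3(BJ)/def2-SVP in the gas phase: electronic energies, counted from the complex of the two partners; a bond's progress is the share made of its change in Wiberg bond order between the path's two ends. 11.1 kcal/mol up to the saddle point, -56.2 kcal/mol from end to end of the path. The saddle point in numbers: C8-N6 2.12 Å (bond order 0.26) and O1-C9 2.22 Å (bond order 0.21). On the mean the two forming bonds have come 19% of their way at the saddle point; the 59 steps of its class computed alike show a median of 21%, eight of ten between 19% and 23%: this step lies at the lower edge of that span, within a point of its end. Up to a reaction energy of -52.5 kcal/mol, their median, these steps make up the more downhill half, with saddle points at a median of 20%; the other half at 22%: in this class the bonds have come less far at the saddle points of the more downhill steps; this step is of the more downhill half. Three classes computed alike, in the order of their median reaction energies, each with that median and with the median of how far the bonds have come at its saddle points: this step's class, 59 steps: -52.5 kcal/mol, 21%; a [2+2] cycloaddition of a ketene with a carbonyl compound to a beta-lactone, 376 steps: -30.4 kcal/mol, 34%; a [3,3]-sigmatropic shift of an allylic azide (Winstein rearrangement), 47 steps: +3.7 kcal/mol, 53%. Within 2 points of the median of this step's class: there lie eight of ten or more of its steps, and so much a next step of the class has to allow for; less far the more downhill that next step is.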